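`C[CH2:8][OH:9].COC(=O)C[N:7]=[C:6](C)C`

What does replacing the (methoxycarbonyl)methyl group on N7 by a 4-pyridyl ring do to the barrier and to the transition state of the hydrogen transfer from ethanol to an imine?

The reaction of the first member is drawn as `C[CH2:8][OH:9].COC(=O)C[N:7]=[C:6](C)C>>C[CH:8]=[O:9].COC(=O)C[NH:7][CH:6](C)C`, and the other member brings `C[C:6](C)=[N:7]c1ccncc1` to the ethanol. Both imines carry two methyl groups on C6. The varied group sits directly on N7, a reacting atom, and one bond away from C6, another reacting atom. In both members H8-C6 and H9-N7 form, while H8-C8 and O9-H9 break.

The forecaster reasoned that the hydride movement from C8 to C6 would be the demanding part. It reasoned that the 4-pyridyl ring would draw electron density from N7 and leave C6 a better hydride acceptor. It expected the (methoxycarbonyl)methyl chain to act only weakly through its one saturated carbon. The forecaster thought that the loss in basicity at N7 would be more than repaid by the gain at C6. The forecaster concluded that the 4-pyridyl member would have the lower barrier, and it guessed a size for the gap.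

Energies are given in electronic energy at ωB97M-V/def2-TZVP//B3LYP-D3(BJ)/def2-SVP in the gas phase and a barrier is counted from the separated molecules, unless something else is named. The blind forecast that the 4-pyridyl member would have the lower barrier does not hold: the barrier in electronic energy above the separated molecules at ωB97M-V/def2-TZVP//B3LYP-D3(BJ)/def2-SVP in the gas phase for the (methoxycarbonyl)methyl member, 28.3 kcal/mol, is lower than that for the 4-pyridyl member, 29.8 kcal/mol. On the size of the gap, the blind forecast of 3.0 kcal/mol for the gap by which the 4-pyridyl member would lie below the other, both barriers taken in electronic energy above the separated molecules at ωB97M-V/def2-TZVP//B3LYP-D3(BJ)/def2-SVP in the gas phase, came out 4.5 kcal/mol too large. Stated as a difference, the barrier in electronic energy above the separated molecules at ωB97M-V/def2-TZVP//B3LYP-D3(BJ)/def2-SVP in the gas phase of the (methoxycarbonyl)methyl member lies 1.5 kcal/mol below that of the 4-pyridyl member.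

Next come the transition states, where by bond order is meant the Wiberg bond order in the IAO basis, at B3LYP-D3(BJ)/def2-SVP. The varied group stands on N7. The inquiry opens at that atom with H9-N7, moves to H8-C6 and then turns to the two bonds that break. The optimised structures have 1.54 Å for H8-C6 and 1.13 Å for H9-N7 and 1.26 Å for H8-C8 and 1.42 Å for O9-H9 at the transition state of the (methoxycarbonyl)methyl member, against 1.52 Å for H8-C6 and 1.14 Å for H9-N7 and 1.26 Å for H8-C8 and 1.38 Å for O9-H9 at the transition state of the 4-pyridyl member. The two members are about the same in the H8-C6 distance, the H9-N7 distance, the H8-C8 distance, the mean share of their change in bond order that the four forming and breaking bonds have made and the synchronicity, all at the transition state. The bond that remains is the one from the hydroxyl group: O9-H9 at the transition state of the (methoxycarbonyl)methyl member, 1.42 Å, is longer than that bond at the transition state of the 4-pyridyl member, 1.38 Å.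

Each member then has its own ranking of the bonds. At the transition state of the (methoxycarbonyl)methyl member, O9-H9 and H9-N7 are about equally far along, and at the transition state of the (methoxycarbonyl)methyl member, H8-C6 is less advanced than H9-N7. Turning to the ring, at the transition state of the 4-pyridyl member, O9-H9 and H9-N7 are about equally far along, and at the transition state of the 4-pyridyl member, H9-N7 is further along than H8-C6. On the position along the path, the transition state is central in both members.

The step ends in `CC=O` with `COC(=O)CNC(C)C` or `CC(C)Nc1ccncc1`. For these two outcomes, the reaction energy in electronic energy between the separate, relaxed molecules of the two sides at ωB97M-V/def2-TZVP//B3LYP-D3(BJ)/def2-SVP in the gas phase for the 4-pyridyl member, -7.2 kcal/mol, is lower than that for the (methoxycarbonyl)methyl member, -5.9 kcal/mol. Finally, the barrier in electronic energy above the separated molecules at B3LYP-D3(BJ)/def2-SVP in the gas phase for the 4-pyridyl member, 18.3 kcal/mol, is higher than that for the (methoxycarbonyl)methyl member, 15.4 kcal/mol.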